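In the reactant `CC(=O)OC[C:3](=[CH2:2])[CH2:8][B-:5](F)(F)[N+:6](C)=[CH2:9]`, boron B5 carries two fluorine atoms and a formal negative charge and is bonded to the methylene carbon C8 and to N6. N6 bears a methyl group and a formal positive charge, and a double bond joins it to the methylene carbon C9. C8 is attached to C3, which bears an acetoxymethyl group and a double bond to the terminal methylene carbon C2. The product is `CC(=O)OC[C:3]([CH2:2][CH2:9][N:6](C)[B:5](F)F)=[CH2:8]`. As drawn, from left to right, this step is a transfer of the allyl group from boron to the imine carbon within the adduct of an allylborane with an imine, over a ring of six, giving an aminoborane. The new bond C2-C9 forms between the terminal carbon of the alkene and the carbon of the carbon-nitrogen double bond, and the C8-B5 bond breaks. C3-C8 rises to a double bond, C2-C3 drops to a single bond, and N6-C9 drops to a single bond. N6 and B5 are formally neutral in the product, and B5 has three neighbours. There C8 is the terminal methylene carbon of the alkene, and the chain of C2 and C9 links C3 to N6. Every barrier is taken from the reactant at its lowest located minimum; nothing was optimised in a solvent model: the gas-phase geometries are kept, and the energy in such a model is computed on them as they are; all barriers rest on electronic energies from B3LYP-D3(BJ)/def2-SVP. From the gas phase to a conductor-like polarizable continuum model of toluene this step's barrier goes from 6.4 kcal/mol to 7.1 kcal/mol, and the shift is +0.7 kcal/mol. With 192 steps of this class counted, the median of the shifts is +1.1 kcal/mol, and +0.6 kcal/mol to +1.8 kcal/mol is the span of eight in ten; this step, itself counted, lies within that span. For a further step that belongs to this class, the barrier in the gas phase plus 1.1 kcal/mol serves as the estimate of the one in the conductor-like model of toluene, plus or minus 0.7 kcal/mol, the farthest that the span runs from its median; the margin speaks of the shift alone and leaves open whether the continuum model is right; with 0.7 kcal/mol of margin on 1.1 kcal/mol, eight cases of ten share the sign of the shift, while its size runs from +0.6 kcal/mol to +1.8 kcal/mol: which way is settled, how far is not. This step's barrier by the rule is 6.4 kcal/mol plus 1.1 kcal/mol, which is 7.5 kcal/mol; the barrier computed in the conductor-like model of toluene is 7.1 kcal/mol, and that leaves 0.4 kcal/mol, inside the margin; the barrier in the gas phase, left as it is, lies 0.7 kcal/mol from the value computed in the conductor-like model of toluene.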